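The forecaster thought first of a shift of nitrogen within a small ring. The drawn structures allow that reading. In `[H]/N=[C:3](/C)[O:5][C:6](=C)[NH2:9]` the oxygen O5 bridges the imidate carbon C3 and the vinyl carbon C6, and the amino nitrogen N9 sits on C6. On the product side stand `[H]/N=[C:3](/C)[NH2:9]` and `C=[C:6]=[O:5]`. To get there, C3-N9 forms, C3-O5 breaks and C6-N9 breaks, while O5 stays on C6. The four atoms C3, O5, C6 and N9 make up the ring of reacting atoms at the transition state.

The forecaster reasoned that an exchange through so small a ring would suffer from poor orbital overlap. It reasoned further that the lone pair on the nitrogen and the electrophilic imidate carbon should give the new bond some nucleophilic character, and that this should take something off the cost. Against this, the forecaster argued that the nitrogen would give up its conjugation with the neighbouring double bond, and that the departing fragment would be of high intrinsic energy. A high barrier was therefore expected, above what a simple polar addition would ask. The forecaster concluded that the departing fragment would have to be almost complete at the top of the path. Both breaking bonds should then be stretched to about the same extent, and the nitrogen should be on its way to its new carbon. The transition state was expected to lie late.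

The geometry comes before any energy. The two bonds that break start from the same footing: the optimised reactant has C3-O5 at 1.39 Å at the reactant end of the path and C6-N9 at 1.39 Å. At the saddle point the bridge from the imidate carbon to oxygen has opened, with C3-O5 at 1.93 Å at the transition state. For this distance, the forecast of 1.95 Å for C3-O5 is 0.02 Å longer than the calculated value and counts as a hit. The bond that ties the nitrogen to its old carbon is another matter, and the optimised saddle point shows C6-N9 at 1.49 Å. The forecast of 1.95 Å for C6-N9 is 0.46 Å longer than the calculated value. The new bond appears as C3-N9 at 1.79 Å, against C3-N9 at 1.40 Å at the product end of the path.

Lengths alone do not tell how much bonding remains, and bond orders address that question. A word on definitions: charges are IAO charges and bond orders are Wiberg bond orders in the IAO basis, at B3LYP-D3(BJ)/def2-SVP. Between the two breaking bonds, the bond order of C6-N9 at the transition state, 0.89, is larger than that of C3-O5, 0.35. The new bond is found as C3-N9 with a bond order of 0.55 at the transition state, and the bond that keeps oxygen on the vinyl carbon as C6-O5 with a bond order of 1.28. Expressed as progress, C3-O5 has made 65% of its change in bond order, C3-N9 has made 48% of its change in bond order, and C6-N9 has made 21% of its change in bond order. On the sequence of events, along the path C6-N9 lags behind C3-O5, and along the path C6-N9 lags behind C3-N9. The vibration that carries the system over the top has a single imaginary frequency of 467i cm-1. Within that motion, of the stretching of the three forming and breaking bonds in the imaginary mode, C3-N9 makes up 54%, and of the stretching of the three forming and breaking bonds in the imaginary mode, C6-N9 makes up 4%. Even so, along the path the bonds change in one stage.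

The charges on the two heteroatoms can be followed across the same stretch of the path. Oxygen goes from a charge of -0.34 e on O5 at the reactant end of the path to a charge of -0.50 e on O5 at the transition state. Nitrogen goes from a charge of -0.51 e on N9 at the reactant end of the path to a charge of -0.35 e on N9 at the transition state.

Where the saddle point stands between the two ends is a question for all three bonds at once: the three forming and breaking bonds have made 45% of their change in bond order on average. As to its place on the path, the blind forecast that the transition state would be late does not hold: the transition state is central.

The energies remain. By way of convention, what follows is electronic energy at M06-2X/def2-TZVP on geometries from B3LYP-D3(BJ)/def2-SVP in the gas phase wherever nothing else is named, with each barrier counted from the minimum at the reactant end of the path. The two minima are separated by a reaction energy in electronic energy between the minima at the two ends of the path at M06-2X/def2-TZVP//B3LYP-D3(BJ)/def2-SVP in the gas phase that comes to 8.1 kcal/mol. The passage through the four-membered ring of reacting atoms carries a barrier in electronic energy above the minimum at the reactant end of the path at M06-2X/def2-TZVP//B3LYP-D3(BJ)/def2-SVP in the gas phase that comes to 48.5 kcal/mol. Set against that figure, the blind forecast of 44.0 kcal/mol for the barrier in electronic energy above the minimum at the reactant end of the path at M06-2X/def2-TZVP//B3LYP-D3(BJ)/def2-SVP in the gas phase lies 4.5 kcal/mol under the calculated value.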